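`CCO[C:5]1=[CH:3][CH:9]=[CH:8][C@@H:6]1[SiH:2](C)C`

A dimethylsilyl group and a hydrogen sit on C6 of the reactant `CCO[C:5]1=[CH:3][CH:9]=[CH:8][C@@H:6]1[SiH:2](C)C`, and an ethoxy group sits on its ring neighbour C5. With the reacting atoms labelled, the step is `CCO[C:5]1=[CH:3][CH:9]=[CH:8][C@@H:6]1[SiH:2](C)C>>CCO[C@@:5]1([SiH:2](C)C)[CH:3]=[CH:9][CH:8]=[CH:6]1`. The step drawn here, read from left to right, is a [1,5]-sigmatropic shift of a silyl group around a cyclopentadiene ring. The reactant is a cyclopentadiene with five ring carbons, which run C5, C3, C9, C8, C6 and close back onto C5. As drawn, double bonds join C5 to C3 and C9 to C8, and C6 is the one ring carbon that carries no double bond. C6 has four different neighbours: Si2, a hydrogen, C5 and C8. C5 carries the oxygen of the ethoxy group and no hydrogen, whereas C3, C9 and C8 each carry one hydrogen. Si2 carries one hydrogen and two methyl groups, and these three stay on it throughout the step. The ethyl group stays on its oxygen, and that oxygen stays on C5. The carbon that the silyl group leaves, C6, and the carbon that receives it, C5, are direct neighbours in the ring, so silicon changes partner between two bonded atoms. Si2-C5 forms and Si2-C6 breaks. The double bonds of the ring change places in the same step: C5-C3 drops to a single bond, C9-C8 drops to a single bond, C6-C8 rises to a double bond and C3-C9 rises to a double bond. The product is again a cyclopentadiene, now with double bonds between C3 and C9 and between C8 and C6. In it, C5 is the ring carbon that carries no double bond, and it holds both the ethoxy group and the dimethylsilyl group. C6 keeps its hydrogen and is joined to C8 by a double bond. Beside the new silicon-carbon bond, the ring neighbours of C5 are C3 and C6, each with one hydrogen.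

At B3LYP-D3(BJ)/def2-SVP in the gas phase: electronic energies, counted from the minimum at the reactant end of the path; a bond's progress is the share made of its change in Wiberg bond order between the path's two ends. The barrier comes to 20.1 kcal/mol, the reaction energy to +13.9 kcal/mol. The saddle point has Si2-C5 at 2.16 Å (bond order 0.41) and Si2-C6 at 2.26 Å (bond order 0.34). At the saddle point the two forming and breaking bonds have come 59% of their way on the mean; its class, 152 steps computed alike, has a median of 51%, with eight of ten from 49% to 54%: this step lies over the upper end of that span. Halved at the median of their reaction energies, +1.4 kcal/mol, these steps show a median of 50% at the saddle points of the half with the lower reaction energies and of 52% in the other half: in this class the bonds have come less far at the saddle points of the steps with the lower reaction energies; this step is of the half with the higher reaction energies. Over 87 classes computed alike the classes' saddle points lie at a median of 27% in the most downhill third of the classes, by their median reaction energies (-107.9 kcal/mol to -31.5 kcal/mol), of 39% in the middle third and of 51% in the third at the uphill end (-9.5 kcal/mol to +39.7 kcal/mol); this step's class, at +1.4 kcal/mol, stands in the last third; for related steps textbooks know this direction, the more downhill the earlier the saddle point, as the Hammond postulate. Eight of ten or more of the steps of this step's class keep within 3 points of its median; allow for as much on a next step of the class; less far the lower that next step's reaction energy.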